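On seeing the two structures, the forecaster thought of a cycloaddition in which a three-atom unit closes onto a triple bond. The drawn molecules are these: partner A is `C=CC[N+:6](=[CH2:4])[O-:3]`, which bears O3, C4 and N6, and partner B is `[CH:1]#[C:7]C(=O)OCC`, which bears C1 and C7. In partner A the atoms C4, N6 and O3 stand in a row, with a formal positive charge on N6 and a formal negative charge on O3, and C4 is a methylene end that bears no further group. In partner B the ester group stands on C7, and C1 is the terminal carbon of the triple bond. The whole change is `C=CC[N+:6](=[CH2:4])[O-:3].CCOC(=O)[C:7]#[CH:1]>>C=CC[N:6]1[CH2:4][CH:1]=[C:7](C(=O)OCC)[O:3]1`. The bonds C4-C1 and O3-C7 form, and the product holds a ring of five atoms.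

The forecaster reasoned that the unsubstituted C4 would be the open end of partner A, and mistook that carbon for the nucleophilic end, which in a nitrone such as this is the oxygen. It reasoned that the ester group would polarise the triple bond, so that C1 should be the position most ready to be attacked. From this pairing the forecaster expected the carbon-carbon contact to be the tighter of the two at the saddle point, and it expected the carbon-oxygen contact to be the longer one. For the barrier, the forecaster argued that the ester group should ease the step compared with a triple bond that has no such group. The forecaster judged that both new bonds would still be long and the triple bond only partly bent, so the saddle point should lie early on the path. It thought that the energy set free in making two single bonds would point the same way.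

The geometry of the saddle point comes next. There the reacting atoms form a ring of five atoms, and the optimised structure has a C4-C1 distance of 2.06 Å at the transition state. The forecast of 2.20 Å for C4-C1 came out 0.14 Å too long, which counts as a hit. The other contact of the ring shows an O3-C7 distance of 2.30 Å. On the oxygen side, the forecast of 2.45 Å for O3-C7 came out 0.15 Å too long, which counts as a hit. For scale, the ring once closed has a C4-C1 distance of 1.50 Å at the product end of the path and an O3-C7 distance of 1.37 Å.

How far have the bonds come at that point? A convention is needed here: by bond order is meant the Wiberg bond order in the IAO basis, at B3LYP-D3(BJ)/def2-SVP. On this measure C4-C1 stands at 40% of its change in bond order at the transition state, and O3-C7 stands at 21% of its change in bond order. For the pair, the two forming bonds have made 31% of their change in bond order on average. As to the place of the saddle point on the path, the blind forecast that the transition state would be early holds: this is an early transition state.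

What remains is the height of the climb and the energy of the step, and for these a second convention applies: unless something else is named, an energy here is an electronic energy at B3LYP-D3(BJ)/def2-TZVP on geometries from B3LYP-D3(BJ)/def2-SVP in the gas phase, and a barrier is counted from the complex of the two partners. From one end of the path to the other, the calculation finds a reaction energy of -41.1 kcal/mol in electronic energy between the minima at the two ends of the path at B3LYP-D3(BJ)/def2-TZVP//B3LYP-D3(BJ)/def2-SVP in the gas phase. The choice of functional matters for the climb: another functional yields a barrier of 15.7 kcal/mol in electronic energy above the complex of the two partners at M06-2X/def2-TZVP//B3LYP-D3(BJ)/def2-SVP in the gas phase, and a third yields a barrier of 10.4 kcal/mol in electronic energy above the complex of the two partners at PBE0-D3(BJ)/def2-TZVP//B3LYP-D3(BJ)/def2-SVP in the gas phase. The reference treatment of the same saddle point leads to a barrier of 13.3 kcal/mol in electronic energy above the complex of the two partners at B3LYP-D3(BJ)/def2-TZVP//B3LYP-D3(BJ)/def2-SVP in the gas phase. The blind forecast of 13.0 kcal/mol for the barrier in electronic energy above the complex of the two partners at B3LYP-D3(BJ)/def2-TZVP//B3LYP-D3(BJ)/def2-SVP in the gas phase came out 0.3 kcal/mol too low, which counts as a hit.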